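The forecaster reasoned that a linear three-atom unit and a carbon-carbon double bond would join in a single ring-closing event. From the structures this is what can be read: partner A is `[O-:7][N+:9]#[C:2]c1cccc(F)c1`, which bears C2, O7 and N9, and partner B is `[CH2:3]=[CH:5]SC`, which bears C3 and C5. In partner A the carbon C2 carries the fluorinated aryl ring and is drawn with a triple bond to N9, which bears a formal positive charge beside the negatively charged O7. In partner B the methylthio group stands on C5, and C3 is the unsubstituted methylene end. The product `CS[C@@H:5]1[CH2:3][O:7][N:9]=[C:2]1c1cccc(F)c1` is a ring of five atoms. C2-C5 forms, O7-C3 forms, the bond C2-N9 drops to a double bond, and the bond C5-C3 drops to a single bond.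

The forecaster thought that the sulfur substituent would put the greatest weight of the alkene's highest occupied orbital on the terminal carbon, and that the dipole's lowest empty orbital would weigh most on its carbon end. It reasoned that the pairing asked for here would therefore be the mismatched one. The forecaster argued that barriers of this kind of addition should be low when counted from the complex, and that the mismatch and the substituent at the internal carbon should push the value upward somewhat. The forecaster judged the dipole carbon to be the more electrophilic end, so the carbon-carbon contact was expected to be the tighter of the two and the carbon-oxygen contact the more open. The forecaster pictured a transition state that would be early.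

The geometry comes before the energy. The optimised saddle point is a ring of five reacting atoms with a single imaginary frequency of 436i cm-1, and along the path the bonds change in one stage. On the carbon side the structure shows C2-C5 measuring 2.22 Å at the transition state, against C2-C5 measuring 1.51 Å at the product end of the path. The blind forecast of 2.20 Å for C2-C5 at the transition state came out 0.02 Å too short, which counts as a hit. On the oxygen side the calculation finds O7-C3 measuring 2.25 Å, to be set beside O7-C3 measuring 1.44 Å at the product end of the path. For this second contact, the blind forecast of 2.50 Å for O7-C3 at the transition state came out 0.25 Å too long.

The next question is how far the bonding has come at that geometry. As a convention for what comes next, bond orders are Wiberg bond orders in the IAO basis and charges are IAO charges, at B3LYP-D3(BJ)/def2-SVP. The two new contacts carry a bond order of 0.31 for C2-C5 at the transition state and a bond order of 0.26 for O7-C3. Within the two partners the analysis gives a bond order of 2.04 for C2-N9, a bond order of 1.62 for C5-C3 and a bond order of 1.40 for O7-N9. Expressed as progress, on average the two forming bonds stand at 29% of their change in bond order. As to the position of the saddle point on the path, the blind forecast that the transition state would be early holds: the transition state is early.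

The flow of charge between the fragments can be asked about as well. Between the frontier orbitals, the gap from the HOMO of partner A to the LUMO of partner B at B3LYP-D3(BJ)/def2-SVP, 7.0 eV, is larger than the gap from the HOMO of partner B to the LUMO of partner A at B3LYP-D3(BJ)/def2-SVP, 4.1 eV. At the saddle point partner B has given up 0.06 e of charge at the transition state.

What remains is the height of the saddle point. For the energies, barriers are counted from the complex of the two partners; unless something else is named they are given in electronic energy, in the gas phase, at ωB97M-V/def2-TZVP//B3LYP-D3(BJ)/def2-SVP. Bending and stretching the fragments has its price, and the electronic distortion energy of partner A at B3LYP-D3(BJ)/def2-SVP in the gas phase, 21.1 kcal/mol, is larger than that of partner B, 8.1 kcal/mol. Set against this cost is an electronic interaction energy of -17.9 kcal/mol between the two distorted partners at the transition state at B3LYP-D3(BJ)/def2-SVP in the gas phase. Between its two ends the path has a reaction energy of -42.7 kcal/mol in electronic energy between the minima at the two ends of the path at ωB97M-V/def2-TZVP//B3LYP-D3(BJ)/def2-SVP in the gas phase. The climb from the complex is a barrier in electronic energy above the complex of the two partners at ωB97M-V/def2-TZVP//B3LYP-D3(BJ)/def2-SVP in the gas phase that comes to 22.5 kcal/mol. The blind forecast of 15.0 kcal/mol for the barrier in electronic energy above the complex of the two partners at ωB97M-V/def2-TZVP//B3LYP-D3(BJ)/def2-SVP in the gas phase came out 7.5 kcal/mol too low.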